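`FC(F)(F)[C:3](=[NH:7])[O:2][CH2:1]/[CH:5]=[CH:6]\c1ccccc1`

The forecaster pictured this step as a sigmatropic shift of an allylic imidate, with the six atoms O2, C1, C5, C6, N7 and C3 moving as one pericyclic loop. The drawn structures give the frame for that thought. In the reactant `[NH:7]=[C:3]([O:2][CH2:1]/[CH:5]=[CH:6]\c1ccccc1)C(F)(F)F`, O2 joins C3 to C1, the double bond lies between C5 and C6, a phenyl group stands on C6, and a trifluoromethyl group stands on C3. In the product `[CH2:1]=[CH:5][C@H:6]([NH:7][C:3](=[O:2])C(F)(F)F)c1ccccc1`, N7 is bonded to C6, O2 is the carbonyl oxygen on C3, and the double bond lies between C1 and C5.

The forecaster reasoned that an imidate becoming an amide would trade a weaker carbon-nitrogen double bond for a strong carbonyl. The step should then be markedly exergonic, and that should push the transition state toward the reactant side. The forecaster pictured a somewhat polarized transition state, with partial negative charge at the oxygen end and partial positive charge on the allyl fragment. The phenyl group on C6 should stabilize that positive charge, which should lower the barrier and let the breaking bond advance before the forming bond closes. The trifluoromethyl group should make the nitrogen less nucleophilic and partly offset this effect. The forecaster inferred a figure for the barrier from these competing effects.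

The forecaster expected O2-C1 to be clearly broken but still interacting at the transition state, and it expected N7-C6 to be the longer of the two. The forecaster reasoned that the benzylic position would impart this asymmetry. With the breaking bond advanced and the forming bond incomplete in a strongly exergonic step, the forecaster judged that the transition state would be central overall.

With that reasoning laid out, we turn to the calculation: what follows is free energy (harmonic, 1 atm) at ωB97M-V/def2-TZVP on geometries from B3LYP-D3(BJ)/def2-SVP in the gas phase wherever nothing else is named, with each barrier counted from the reactant at its lowest located minimum. For the overall change, the calculation gives a -16.4 kcal/mol reaction energy in free energy (harmonic, 1 atm) between the separate, relaxed molecules of the two sides at ωB97M-V/def2-TZVP//B3LYP-D3(BJ)/def2-SVP in the gas phase. Between the two ends stands a transition state in the shape of a chair, its ring built from the six reacting atoms. Reaching it costs a barrier in free energy (harmonic, 1 atm) above the reactant at its lowest located minimum at ωB97M-V/def2-TZVP//B3LYP-D3(BJ)/def2-SVP in the gas phase that comes to 37.7 kcal/mol. The blind forecast of 26.0 kcal/mol for the barrier in free energy (harmonic, 1 atm) above the reactant at its lowest located minimum at ωB97M-V/def2-TZVP//B3LYP-D3(BJ)/def2-SVP in the gas phase lies 11.7 kcal/mol under the calculated value.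

The geometry of the two bonds that break and form comes next. The bond being broken opens the path with an O2-C1 distance of 1.46 Å at the reactant end of the path, and the optimised saddle structure has an O2-C1 distance of 2.07 Å at the transition state. The forecast of 1.98 Å for O2-C1 is 0.09 Å shorter than the calculated value and counts as a hit. For the new bond, the product carries an N7-C6 distance of 1.46 Å at the product end of the path, set beside an N7-C6 distance of 2.28 Å at the transition state. The forecast of 2.30 Å for N7-C6 is 0.02 Å longer than the calculated value and counts as a hit.

Lengths alone leave open how the electrons are shared out along the ring, and for that question the bond orders are of Wiberg's kind, in the IAO basis and the charges are IAO charges, at B3LYP-D3(BJ)/def2-SVP. The charges on the four atoms of the two bonds can be read in pairs. O2 carries -0.36 e on O2 at the reactant end of the path and -0.44 e on O2 at the transition state. C1 carries -0.05 e on C1 at the reactant end of the path and -0.12 e on C1 at the transition state. N7 carries -0.41 e on N7 at the reactant end of the path and -0.46 e on N7 at the transition state. C6 carries -0.12 e on C6 at the reactant end of the path and -0.01 e on C6 at the transition state.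

The bond orders describe the same structure bond by bond. The two bonds that break and form have a bond order of 0.30 for O2-C1 and a bond order of 0.26 for N7-C6. At C3, the two bonds to the heteroatoms have a bond order of 1.41 for C3-O2 and a bond order of 1.54 for N7-C3. Along the carbon chain stand a bond order of 1.49 for C1-C5 and a bond order of 1.41 for C5-C6.

How far have the two main bonds come? O2-C1 has made 66% of its change in bond order, and N7-C6 has made 27% of its change in bond order. On average the two forming and breaking bonds stand at 46% of their change in bond order, and the calculation adds a synchronicity of 0.58 at the transition state. At the transition state, O2-C1 is further along than N7-C6, and along the path O2-C1 changes before N7-C6. As for the course of the reaction, the path has a single stage. On the place of the saddle point along that path, the blind forecast that the transition state would be central holds: the transition state is central.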